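I begin with the drawing: `COC(=O)[CH:3]=[N+:5]=[N-:9].Fc1c(F)c(F)c(C[C:2]#[CH:4])c(F)c1F>>COC(=O)[C@H:3]1[N:5]=[N:9][C:2](Cc2c(F)c(F)c(F)c(F)c2F)=[CH:4]1`.

The forecaster pictured C3 as a nucleophilic carbon attacking the terminal alkyne carbon C4.

The step drawn here, read from left to right, is a 1,3-dipolar cycloaddition of a diazo compound to an alkyne.

Partner A is `COC(=O)[CH:3]=[N+:5]=[N-:9]`, which bears C3, N5 and N9, and partner B is `[CH:4]#[C:2]Cc1c(F)c(F)c(F)c(F)c1F`, which bears C2 and C4.

I read the drawing atom by atom. C3 carries the ester group and one hydrogen. C4 carries the alkyne hydrogen. C2 carries a methylene group, and that methylene joins a six-membered ring with five fluorine atoms. Two bonds must form: C3-C4 and N9-C2. C3-N5 drops to a single bond, and C4-C2 drops from a triple to a double bond. A ring of five atoms closes, and it holds C3, N5, N9, C2 and C4.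

Now the forecast, one step at a time. The forecaster reasoned that the ester group would make C3 somewhat less nucleophilic. The forecaster thought that the fluorinated ring would not change the intrinsic barrier very much. From there it guessed a value for the barrier. The forecaster reasoned that the carbon-carbon contact would lead, so it expected C3-C4 to be clearly the shorter of the two at the transition state, with N9-C2 trailing. It reasoned that both distances would still be far from their final values. It expected ring formation to make the step strongly exothermic, and that should put the transition state early on the path.

That is the whole forecast. I turn to the calculation and fix my terms. Here the level is ωB97M-V/def2-TZVP//B3LYP-D3(BJ)/def2-SVP in the gas phase, energies are told in electronic energy and a barrier is measured from the separated molecules, save where something else is named.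

I want the orbitals of the two partners on one scale. Partner A has the HOMO of partner A at -6.8 eV at B3LYP-D3(BJ)/def2-SVP and the LUMO of partner A at -2.0 eV at B3LYP-D3(BJ)/def2-SVP. Partner B has the HOMO of partner B at -7.3 eV at B3LYP-D3(BJ)/def2-SVP and the LUMO of partner B at -1.1 eV at B3LYP-D3(BJ)/def2-SVP. I compare the two crossings. The gap from the HOMO of partner B to the LUMO of partner A at B3LYP-D3(BJ)/def2-SVP, 5.3 eV, is smaller than the gap from the HOMO of partner A to the LUMO of partner B at B3LYP-D3(BJ)/def2-SVP, 5.7 eV.

Next, the height of the climb. The calculation gives a 17.6 kcal/mol barrier at ωB97M-V/def2-TZVP//B3LYP-D3(BJ)/def2-SVP in the gas phase, in electronic energy, above the separated molecules. The blind forecast of 19.0 kcal/mol for the barrier in electronic energy above the separated molecules at ωB97M-V/def2-TZVP//B3LYP-D3(BJ)/def2-SVP in the gas phase came out 1.4 kcal/mol too high, which counts as a hit.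

I commit to that and look at the other end of the step. It carries a -49.5 kcal/mol reaction energy at ωB97M-V/def2-TZVP//B3LYP-D3(BJ)/def2-SVP in the gas phase, in electronic energy, between the separate, relaxed molecules of the two sides.

How do the bonds move between those ends? Along the path the bonds change in one stage.

Now the geometry of the saddle point. The reacting atoms form a ring of five atoms there, and the carbonyl group on C3 is s-trans. I take the carbon-carbon contact. The optimised structure has a C3-C4 distance of 2.19 Å at the transition state. The forecast of 2.22 Å for C3-C4 came out 0.03 Å too long, which counts as a hit.

I take the nitrogen-carbon contact. The same structure has an N9-C2 distance of 2.27 Å. The forecast of 2.58 Å for N9-C2 came out 0.31 Å too long.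

For scale I need the finished ring. Its two new bonds show a C3-C4 distance of 1.49 Å at the product end of the path and an N9-C2 distance of 1.43 Å.

Distances alone leave me short, so I go to the electrons. By bond order is meant the Wiberg bond order in the IAO basis, by charge the IAO charge, at B3LYP-D3(BJ)/def2-SVP.

I start with the bonds of the two partners. The computed structure has a C3-N5 bond order of 1.25 at the transition state, a C4-C2 bond order of 2.52 and an N5-N9 bond order of 2.29.

Then the new bonds. The bond order of C3-C4 at the transition state, 0.33, and that of N9-C2, 0.28, are about the same.

How far has each one come? C3-C4 has covered 32% of the way to its product bond order at the transition state, and N9-C2 has covered 26% of the way to its product bond order. On average the two forming bonds stand at 29% of their change in bond order. The blind forecast that the transition state would be early holds: this is an early transition state.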